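As drawn in `CCOC(=O)c1ccc(-[c:3]2[n:6][n:5][n:9](C)[n:4]2)o1>>CCOC(=O)c1ccc([C:3]#[N+:4][N-:9]C)o1.[N:6]#[N:5]`, a furan ring sits on C3 and a methyl group on N9. The furan is joined to C3 through one of the two carbons beside its ring oxygen; the other such carbon carries an ethyl ester group, attached through its carbonyl carbon. The ethyl group of the ester sits on its single-bonded oxygen, and the remaining two furan carbons carry hydrogen. The reactant's central ring has five atoms, one carbon and four nitrogens. Its sequence runs from C3 to N6, on to N5 and N9, then through N4 back to C3. N4, N5 and N6 carry no substituent, and N4 is the nitrogen flanked by both of the substituted ring atoms, C3 and N9. Two ring bonds break, C3-N6 and N9-N5, and the ring opens into two fragments. N5 and N6 leave as a molecule of dinitrogen, joined to each other by a triple bond. What is new in the other fragment is a triple bond from C3 to N4, a formal positive charge on N4 and a formal negative charge on N9.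

48 reactions that we have computed ourselves make up a card (a summary in numbers, counted over reactions of one class) of this reaction's class: each is, as drawn, a loss of dinitrogen from a 2-substituted tetrazole to a nitrile imine; all of them start from a 2-methyltetrazole whose position 5 bears a furan-2-yl ring with a group at its own position 5. The setting: electronic energy, ωB97M-V/def2-TZVP//B3LYP-D3(BJ)/def2-SVP, the gas phase; a barrier is measured from the minimum at the reactant end of the path. The card's barriers have a median of 51.4 kcal/mol; eight of ten lie between 50.6 kcal/mol and 52.1 kcal/mol. Estimating each member by the median of all the others gives a mean absolute error of 0.5 kcal/mol, and 100% of the members come out within two kcal/mol. Made without this reaction, the estimate is 51.4 kcal/mol. Computed for this reaction itself, the barrier is 52.1 kcal/mol. Held against the range that eight in ten of the card's barriers fill, this barrier lies at its upper edge, within 0.1 kcal/mol of that end. The estimate missed by 0.7 kcal/mol, too low; that is larger than the card's mean error of 0.5 kcal/mol. At the saddle point, for C3-N6 eight of ten of the card's reactions have 1.80 Å to 1.81 Å, the card estimates 1.81 Å, and the calculation gives 1.81 Å; for N9-N5 eight of ten of the card's reactions have 2.07 Å to 2.13 Å, the card estimates 2.10 Å, and the calculation gives 2.14 Å.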